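`[N-:7]=[N+:1]=[O:8].COc1cccc(C[C:9]#[CH:3])c1`

We have two bonds to make on this board, O8-C3 and N7-C9, and here is the step: `[N-:7]=[N+:1]=[O:8].COc1cccc(C[C:9]#[CH:3])c1>>COc1cccc(C[c:9]2[n:7][n:1][o:8][cH:3]2)c1`.

Let us read the drawing slowly. The terminal O8 of `[N-:7]=[N+:1]=[O:8]` meets C3, the alkyne carbon that bears hydrogen in `[CH:3]#[C:9]Cc1cccc(OC)c1`, and the terminal N7 meets C9, the alkyne carbon that carries the methylene group. N1 stays between O8 and N7. No bond breaks outright: O8-N1, N1-N7 and C3-C9 stay on as ring bonds. The atoms C9, N7, N1, O8 and C3 close up into the five-membered ring of `COc1cccc(Cc2conn2)c1`, and the benzene ring with its methoxy group rides along on the methylene group.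

The step drawn here, read from left to right, is a 1,3-dipolar cycloaddition of nitrous oxide to an alkyne.

So we have three questions. How high is the climb to the saddle point? What becomes of that figure when we swap one kind of energy for another? And what becomes of it when we keep the geometries and change the level?

Let us fix our terms before any figure: the setting, unless another is named: electronic energy, ωB97M-V/def2-TZVP//B3LYP-D3(BJ)/def2-SVP, the gas phase, with a barrier measured from the separated molecules. In those terms we write down a barrier of 28.8 kcal/mol at ωB97M-V/def2-TZVP//B3LYP-D3(BJ)/def2-SVP in the gas phase, in electronic energy, above the separated molecules.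

Now we walk through the kinds of energy. The zero-point correction brings us to a barrier of 29.5 kcal/mol at ωB97M-V/def2-TZVP//B3LYP-D3(BJ)/def2-SVP in the gas phase, in electronic energy with zero-point energy, above the separated molecules. For enthalpy we write a barrier of 28.9 kcal/mol at ωB97M-V/def2-TZVP//B3LYP-D3(BJ)/def2-SVP in the gas phase, in enthalpy, above the separated molecules.

The free energy of activation is the difference in Gibbs energy between the saddle point and the separated reactants, at a chosen temperature and standard state.

The harmonic treatment gives a barrier of 39.5 kcal/mol at ωB97M-V/def2-TZVP//B3LYP-D3(BJ)/def2-SVP in the gas phase, in free energy (harmonic, 1 atm), above the separated molecules. Handling the low modes after Grimme, we arrive at a barrier of 40.4 kcal/mol at ωB97M-V/def2-TZVP//B3LYP-D3(BJ)/def2-SVP in the gas phase, in free energy (low modes after Grimme, 1 atm), above the separated molecules. Changing the standard state, we write a barrier of 37.6 kcal/mol at ωB97M-V/def2-TZVP//B3LYP-D3(BJ)/def2-SVP in the gas phase, in free energy (harmonic, 1 M), above the separated molecules. The last entry on this line is a barrier of 38.5 kcal/mol at ωB97M-V/def2-TZVP//B3LYP-D3(BJ)/def2-SVP in the gas phase, in free energy (low modes after Grimme, 1 M), above the separated molecules.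

Now we hold the geometries still and swap the level. Side by side, the barrier in electronic energy above the separated molecules in the gas phase, always with the saddle point and the minima on both sides as optimised at B3LYP-D3(BJ)/def2-SVP, comes to 23.6 kcal/mol at B3LYP-D3(BJ)/def2-SVP, 26.5 kcal/mol at B3LYP-D3(BJ)/def2-TZVP, 27.3 kcal/mol at M06-2X/6-31G(d), 24.1 kcal/mol at PBE0-D3(BJ)/def2-SVP and 28.8 kcal/mol at ωB97M-V/def2-TZVP. Taking each in turn against the level of the geometry, in electronic energy in the gas phase, the change from B3LYP-D3(BJ)/def2-SVP to B3LYP-D3(BJ)/def2-TZVP//B3LYP-D3(BJ)/def2-SVP raises the barrier, counted from the separated molecules, by 2.9 kcal/mol. Next on the board, in electronic energy in the gas phase, the change from B3LYP-D3(BJ)/def2-SVP to M06-2X/6-31G(d)//B3LYP-D3(BJ)/def2-SVP raises the barrier, counted from the separated molecules, by 3.7 kcal/mol. For the remaining hybrid, in electronic energy in the gas phase, the change from B3LYP-D3(BJ)/def2-SVP to PBE0-D3(BJ)/def2-SVP//B3LYP-D3(BJ)/def2-SVP moves the barrier, counted from the separated molecules, by 0.5 kcal/mol: the two values count as about the same.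

Where does the step lead?

The step shows a reaction energy of -39.4 kcal/mol at B3LYP-D3(BJ)/def2-SVP in the gas phase, in electronic energy, between the minima at the two ends of the path.

The step shows a reaction energy of -41.6 kcal/mol at ωB97M-V/def2-TZVP//B3LYP-D3(BJ)/def2-SVP in the gas phase, in electronic energy, between the minima at the two ends of the path.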